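Here is your molecule. `[C@@H:9]1([CH3:6])[CH2:8][N:2]([CH2:1][CH2:3][N:7]1C(Nc1ccc(cc1)F)=S)[C:5](CC1CCCCC1)=[O:4]` Start at the fluorine on the aromatic ring and walk across that ring to the nitrogen at its far side. That nitrogen leads to the thiocarbonyl carbon, which is bonded to N7, and now you stand in the second ring. What moves here? The step is a piperazine ring leaving its chair. The chain runs C9-C8-N2-C1-C3-N7, and the bond N7-C9 closes it. C9 carries the methyl group C6, while N2 carries the carbonyl carbon C5, with oxygen O4 on it and the cyclohexylmethyl group beyond it. C6 on C9 is axial in the starting chair. The two minima are a chair and a boat-like form. A neural network potential named OrbMol v2 supplied the coordinates and energies.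

The forecaster looked at the flattened nitrogens N2 and N7, each sharing its lone pair with the neighbouring carbonyl or thiocarbonyl, and judged the ring softer than a saturated carbocycle. With the torsions about those atoms already eased, less eclipsing had to be paid on the way out, and the forecaster put the barrier a little below that of cyclohexane. The forecaster reasoned that C6 kept its place to avoid the thiocarbonyl group lying in the plane of N7, and that the ring would distort with C6 held pseudoaxial, away from the sulfur and the aryl-bearing nitrogen. In the twist-boat, C6 was thought to lose its contact with the hydrogens across the ring, which recovered a little of the cost. The amide and thiourea were expected to stay conjugated, while the cyclohexylmethyl and fluorophenyl groups were taken as remote spectators. The end point was therefore placed somewhat under the cyclohexane value, helped by the flat nitrogens and the relief at C6.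

The potential was trained to match ωB97M-V with def2-TZVPD. What happens at the nitrogens? The total of the bond angles around N7 is about 360° in the chair, 360° at the saddle point and about 360° in the boat-like form. The tilt about N2-C5, counted from flat, measures about 0° in the transition structure. How tall is the climb? Barriers count from the starting form, as gas-phase electronic energy. The ring crosses a barrier of 6.7 kcal/mol. The path started from a single initial conformer. The guess of 9.8 kcal/mol for the barrier turned out 3.1 kcal/mol too high. The end lies 1.7 kcal/mol above the start. Leaving that form, you face a barrier of 5.0 kcal/mol for the way back. The guess for end minus start, 4.0 kcal/mol, proved 2.3 kcal/mol too high. Whether this chair is the lower of the two was not computed. This is the first leg of a ring inversion; the way on to the other chair was not computed.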